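On seeing `N[n:9]1[cH:1][cH:4]o[c:5]1=O>>N/[N:9]=[CH:1]/[CH:4]1O[C:5]1=O` the forecaster thought of a ring contraction, with the carbonyl carbon C5 leaving N9 for C4. The reactant is a five-membered ring of N9, C1, C4, the ring oxygen and C5, with an amino group on N9 and the carbonyl group at C5. The product keeps the amino group on N9 but holds a three-membered ring of C4, the ring oxygen and C5, and C5 is still a carbonyl carbon. C5-C4 forms and N9-C5 breaks in the same step, while N9-C1 rises to a double bond and C4-C1 drops to a single bond.

The forecaster reasoned that the reactant would enjoy some delocalization around its planar ring. It expected the nitrogen lone pair and the ring oxygen both to feed the carbonyl group. The forecaster judged that the product would trade this for a three-membered cyclic ester with a tight angle at its carbonyl carbon. A conjugated hydrazone unit would offer only modest stabilization in return. The forecaster argued that the carbonyl carbon would be a poor group to shift, since it should be electron-poor. It assumed that C4 would be the less nucleophilic end of the double bond once the ring oxygen was counted, which is probably mistaken, since N9 is the stronger donor and should make C4 the more nucleophilic end. The forecaster concluded that the step would be slow and uphill. A step of that kind, forming such a ring, should have a transition state that resembles the product. The forecaster therefore pictured a late saddle point. N9-C5 should be substantially lengthened there, and C5-C4 should be already fairly short.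

The height of the climb comes next. For it, what follows is electronic energy at ωB97M-V/def2-TZVP on geometries from B3LYP-D3(BJ)/def2-SVP in the gas phase wherever nothing else is named, with each barrier counted from the minimum at the reactant end of the path. Keeping the structures of the saddle point and of the minima on both sides as B3LYP-D3(BJ)/def2-SVP gave them, the barrier in electronic energy above the minimum at the reactant end of the path in the gas phase is 79.6 kcal/mol at B3LYP-D3(BJ)/def2-SVP, 82.1 kcal/mol at M06-2X/def2-TZVP and 80.6 kcal/mol at ωB97M-V/def2-TZVP. The blind forecast of 58.0 kcal/mol for the barrier in electronic energy above the minimum at the reactant end of the path at ωB97M-V/def2-TZVP//B3LYP-D3(BJ)/def2-SVP in the gas phase lies 22.6 kcal/mol under the calculated value. The step as a whole comes with a 37.9 kcal/mol reaction energy in electronic energy between the minima at the two ends of the path at ωB97M-V/def2-TZVP//B3LYP-D3(BJ)/def2-SVP in the gas phase.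

Now the geometry. At the transition state the reacting atoms form a ring of four atoms. The ring bond that breaks shows an N9-C5 distance of 1.38 Å at the reactant end of the path and an N9-C5 distance of 2.02 Å at the transition state. The forecast of 2.05 Å for N9-C5 is 0.03 Å longer than the calculated value and counts as a hit. The bond that forms shows a C5-C4 distance of 1.46 Å at the product end of the path and a C5-C4 distance of 1.83 Å at the transition state. The forecast of 1.80 Å for C5-C4 is 0.03 Å shorter than the calculated value and counts as a hit.

Electron counts at the saddle point give a second view of the same bonds. Here, by bond order is meant the Wiberg bond order in the IAO basis, by charge the IAO charge, at B3LYP-D3(BJ)/def2-SVP. The two bonds that form and break have a bond order of 0.40 for C5-C4 at the transition state and a bond order of 0.36 for N9-C5. The two bonds between them and the rest of the chain have a bond order of 1.53 for N9-C1 and a bond order of 1.33 for C4-C1. Charges can be read in pairs along the way. The calculation sets C4 with a charge of -0.01 e at the reactant end of the path beside C4 with a charge of -0.12 e at the transition state. The same comparison pairs N9 with a charge of -0.07 e at the reactant end of the path with N9 with a charge of -0.16 e at the transition state.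

How far has the reaction come at the saddle point? C5-C4 stands at 42% of its change in bond order, and N9-C5 stands at 68% of its change in bond order. At the transition state, N9-C5 is further along than C5-C4. On average the two forming and breaking bonds stand at 55% of their change in bond order at the transition state. Along the path the bonds change in one stage. The blind forecast that the transition state would be late does not hold: the saddle point is central.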